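`CC[C@@:7]1(C2CCC2)[CH2:9][C:8](=O)[O:6]1`

C9-C7 and O6-C8 are the two bonds to break in `CC[C@@:7]1(C2CCC2)[CH2:9][C:8](=O)[O:6]1>>CC[C:7](C1CCC1)=[O:6].O=[C:8]=[CH2:9]`, and no new pair of atoms gets joined. As drawn, from left to right, this step is a [2+2] cycloreversion of a beta-lactone to a ketene and a carbonyl compound. The left side is one molecule, `CC[C@@:7]1(C2CCC2)[CH2:9][C:8](=O)[O:6]1`, a four-membered ring of one oxygen and three carbons. By label, O6 is bonded to C7 and C8, C9 is a methylene between C7 and C8, and C8 carries a carbonyl oxygen outside the ring. C7 bears an ethyl group and a cyclobutyl group and has no hydrogen, and as drawn it is a stereocentre. The right side has two molecules, each holding two of the ring atoms. `CC[C:7](=[O:6])C1CCC1` is ethyl cyclobutyl ketone, with O6 as the carbonyl oxygen on C7. C7-O6 rises to a double bond, and C7 now has three neighbours and is a stereocentre no longer. `[CH2:9]=[C:8]=O` is the ketene, made up of C8, C9 and the carbonyl oxygen of C8. In it, C9-C8 rises to a double bond, and C8 stands between two double bonds, one to C9 and one to its oxygen. Electronic energies in the gas phase are used throughout; reaction energies are differences between the separate, relaxed molecules of the two sides; the two levels differ in how the energy is computed, not in the structures: the geometries are those of B3LYP-D3(BJ)/def2-SVP. At B3LYP/def2-SVP this step's reaction energy is 22.3 kcal/mol; at B3LYP-D3(BJ)/def2-SVP it is 28.7 kcal/mol, a shift of +6.4 kcal/mol. Within the class, over 167 counted steps, the median shift is +5.4 kcal/mol and eight of ten fall between +3.8 kcal/mol and +6.6 kcal/mol; this step, one of those counted, lies inside that span. As to a further step of the class, its reaction energy at B3LYP/def2-SVP plus 5.4 kcal/mol stands for the one at B3LYP-D3(BJ)/def2-SVP, allowing 1.6 kcal/mol, as far as that span reaches from the median; that margin is on the change of level alone. For this step the rule yields 22.3 kcal/mol plus 5.4 kcal/mol, that is 27.7 kcal/mol, against 28.7 kcal/mol at B3LYP-D3(BJ)/def2-SVP, 1.0 kcal/mol away, inside the margin.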